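Which bonds have to be made and which broken in `FC(F)(F)c1cccc(-[c:1]2[n:6][n:3][cH:8][n:2][n:4]2)c1.CO[C:5]#[CH:9]>>CO[C:5]1=[CH:9][C@:1]2(c3cccc(C(F)(F)F)c3)[N:6]=[N:3][C@H:8]1[N:2]=[N:4]2`? Two bonds form, C1-C9 and C8-C5. C1 is the ring carbon that carries the aryl group with its trifluoromethyl substituent, and C8 is the ring carbon that carries hydrogen. The alkyne brings C9, with its hydrogen, and C5, with its methoxy group. As drawn, no pair of bonded atoms parts completely. What else changes in the drawing? C9-C5 is a triple bond on the left and a double bond on the right, and N4-N2 and N6-N3 stand as double bonds on the right. The step drawn here, read from left to right, is a Diels-Alder reaction of an azine with an alkyne.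

Three questions are open. How high is the barrier, how much energy lies between the two sides, and how much do these numbers differ from level to level? The saddle point and the minima on both sides were optimised at B3LYP-D3(BJ)/def2-SVP, and every other level you meet is a single point on those geometries. Here, the level is B3LYP-D3(BJ)/def2-SVP in the gas phase, the energies are given in electronic energy and a barrier is counted from the separated molecules, unless something else is named.

The calculation finds a barrier that comes to 12.7 kcal/mol in electronic energy above the separated molecules at B3LYP-D3(BJ)/def2-SVP in the gas phase. Beside it stands a reaction energy of -43.9 kcal/mol in electronic energy between the separate, relaxed molecules of the two sides at B3LYP-D3(BJ)/def2-SVP in the gas phase.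

Which barrier do you get from B3LYP/def2-SVP? This level has a barrier that comes to 21.0 kcal/mol in electronic energy above the separated molecules at B3LYP/def2-SVP//B3LYP-D3(BJ)/def2-SVP in the gas phase. With it comes a reaction energy of -35.7 kcal/mol in electronic energy between the separate, relaxed molecules of the two sides at B3LYP/def2-SVP//B3LYP-D3(BJ)/def2-SVP in the gas phase. Set against B3LYP-D3(BJ)/def2-SVP, B3LYP/def2-SVP//B3LYP-D3(BJ)/def2-SVP raises the barrier, counted from the separated molecules, by 8.3 kcal/mol; both barriers are in electronic energy in the gas phase.

What about a change of basis set, to B3LYP-D3(BJ)/6-31G(d)? Here you find a barrier that comes to 11.0 kcal/mol in electronic energy above the separated molecules at B3LYP-D3(BJ)/6-31G(d)//B3LYP-D3(BJ)/def2-SVP in the gas phase. Next to it stands a reaction energy of -47.2 kcal/mol in electronic energy between the separate, relaxed molecules of the two sides at B3LYP-D3(BJ)/6-31G(d)//B3LYP-D3(BJ)/def2-SVP in the gas phase. Set against B3LYP-D3(BJ)/def2-SVP, B3LYP-D3(BJ)/6-31G(d)//B3LYP-D3(BJ)/def2-SVP lowers the barrier, counted from the separated molecules, by 1.7 kcal/mol; both barriers are in electronic energy in the gas phase.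

Two levels remain. Take M06-2X/6-311+G(d,p), which has a barrier that comes to 14.4 kcal/mol in electronic energy above the separated molecules at M06-2X/6-311+G(d,p)//B3LYP-D3(BJ)/def2-SVP in the gas phase. For the two sides it has a reaction energy of -44.7 kcal/mol in electronic energy between the separate, relaxed molecules of the two sides at M06-2X/6-311+G(d,p)//B3LYP-D3(BJ)/def2-SVP in the gas phase. Set against B3LYP-D3(BJ)/def2-SVP, M06-2X/6-311+G(d,p)//B3LYP-D3(BJ)/def2-SVP raises the barrier, counted from the separated molecules, by 1.7 kcal/mol; both barriers are in electronic energy in the gas phase.

And ωB97X-D/def2-SVP? You read a barrier that comes to 16.3 kcal/mol in electronic energy above the separated molecules at ωB97X-D/def2-SVP//B3LYP-D3(BJ)/def2-SVP in the gas phase. Alongside it comes a reaction energy of -47.0 kcal/mol in electronic energy between the separate, relaxed molecules of the two sides at ωB97X-D/def2-SVP//B3LYP-D3(BJ)/def2-SVP in the gas phase. Set against B3LYP-D3(BJ)/def2-SVP, ωB97X-D/def2-SVP//B3LYP-D3(BJ)/def2-SVP raises the barrier, counted from the separated molecules, by 3.6 kcal/mol; both barriers are in electronic energy in the gas phase.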